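Take the two partners as drawn and ask what sits on the atoms that will react. In `C[c:5]1[n:7][n:11][cH:8][n:2][n:3]1` you have a six-membered ring of two carbons and four nitrogens. There C5 carries a methyl group, C8 carries a hydrogen, and each has two ring nitrogens as neighbours: N7 and N3 beside C5, N11 and N2 beside C8. In `[CH:10]#[C:1]B(OC)OC` the triple bond joins C1 and C10; C1 carries the boron with its two methoxy groups, and C10 carries a hydrogen. Here is the step: `C[c:5]1[n:7][n:11][cH:8][n:2][n:3]1.COB(OC)[C:1]#[CH:10]>>COB(OC)[C:1]1=[CH:10][C@:5]2(C)[N:7]=[N:11][C@H:8]1[N:2]=[N:3]2`. The step drawn here, read from left to right, is a Diels-Alder reaction of an azine with an alkyne.

What must change? Two bonds form, C5-C10 and C8-C1. In the drawing N3-N2 and N7-N11 rise to double bonds, and C10-C1 ends up drawn double.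

What would you expect from these structures alone? The forecaster reasoned that the boryl group would activate the terminal alkyne only modestly. The forecaster expected C8-C1 to form ahead of C5-C10, since C8 should be the more electrophilic end and the methyl group on C5 should retard closure of C5-C10. The forecaster argued that the transition state would be central, since the ring would give up its stabilisation while two strong bonds would form. One transition state with no discrete intermediate should make the path a single stage.

Now walk along the path with me. Here the level is B3LYP-D3(BJ)/def2-SVP in the gas phase, energies are told in electronic energy and a barrier is measured from the complex of the two partners, save where something else is named. Bond orders are Wiberg bond orders in the IAO basis.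

Where does the transition state lie? The transition state lies at 43% of the stretch of the path in which the bonds change. Keep your eye on C5-C10 and C8-C1 at that place: the point at 43% of the stretch of the path in which the bonds change has an electronic energy at B3LYP-D3(BJ)/def2-SVP in the gas phase of 21.3 kcal/mol above the complex of the two partners, with 2.08 Å for C5-C10 (bond order 0.38), 2.23 Å for C8-C1 (0.30).

How high is the climb? The calculation gives a barrier of 22.3 kcal/mol above the complex of the two partners, in electronic energy at ωB97M-V/def2-TZVP//B3LYP-D3(BJ)/def2-SVP in the gas phase. Beside it stands a barrier of 21.3 kcal/mol above the complex of the two partners, in electronic energy at B3LYP-D3(BJ)/def2-SVP in the gas phase. The blind forecast of 22.0 kcal/mol for the barrier in electronic energy above the complex of the two partners at B3LYP-D3(BJ)/def2-SVP in the gas phase turned out 0.7 kcal/mol too high, which counts as a hit. As to the place of the saddle point, the blind forecast that the transition state would be central does not hold: early or late is judged here by the bond orders: on average the two forming bonds have come 33% of their way at the transition state (early under 40%, late over 60%), which makes it early; the place on the way, in per cent of the stretch, is a second measure.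

Do C5-C10 and C8-C1 change together or one after the other? C5-C10 has made half of its change by 52% of the stretch of the path in which the bonds change, and C8-C1 has made half of its change by 60% of that stretch. The blind forecast that C8-C1 would change before C5-C10 along the path has the numbers leaning against it: they put C5-C10 ahead, though not by enough on every measure for a firm call. For the overall shape of the path, the forecast that the path would run in one stage holds: along the path the bonds change in one stage.

Then read C5-C10 and C8-C1 once more: the point at 96% of the stretch of the path in which the bonds change has an electronic energy at B3LYP-D3(BJ)/def2-SVP in the gas phase of 16.3 kcal/mol below the complex of the two partners, with 1.55 Å for C5-C10 (bond order 0.97), 1.60 Å for C8-C1 (0.92). The path goes on beyond the point at 96% of that stretch: the energy there is still 9.7 kcal/mol above the minimum at the product end of the path. The step carries a reaction energy that comes to -26.0 kcal/mol between the minima at the two ends of the path, in electronic energy at B3LYP-D3(BJ)/def2-SVP in the gas phase.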